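`CO[C:7]1=[CH:6][C@@H:11]2[C:5](=O)[O:10][C@H:2]1[C:1](C)=[C:3]2OC`

Two bonds have to break, C11-C5 and C2-O10, and no new bond between separate fragments has to be made: `CO[C:7]1=[CH:6][C@@H:11]2[C:5](=O)[O:10][C@H:2]1[C:1](C)=[C:3]2OC>>CO[c:7]1[cH:6][cH:11][c:3](OC)[c:1](C)[cH:2]1.O=[C:5]=[O:10]`.

As drawn, from left to right, this step is a retro-Diels-Alder loss of carbon dioxide from the bicyclic adduct of a 2-pyrone and an alkyne.

Reading the reactant: C5 carries a carbonyl oxygen and is tied to O10, and those two atoms span the ring from C11 to C2. C7 and C3 each carry a methoxy group, and C1 carries the methyl group. The drawn double bonds are C6-C7 and C3-C1. C5 and O10 leave as carbon dioxide, and O10-C5 rises to a double bond. The six ring carbons that stay make up a benzene ring with two methoxy groups and a methyl group on it.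

Note to self: one saddle point, several correct numbers called "the barrier". What does it cost to reach this saddle point? From which zero is that cost counted? How far does the number move when the level of theory changes on the same geometries?

The convention for everything below: barriers are counted from the reactant at its lowest located minimum; unless something else is named they are given in electronic energy, in the gas phase, at ωB97M-V/def2-TZVP//B3LYP-D3(BJ)/def2-SVP. The calculation finds a barrier of 17.1 kcal/mol in electronic energy above the reactant at its lowest located minimum at ωB97M-V/def2-TZVP//B3LYP-D3(BJ)/def2-SVP in the gas phase for this saddle point.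

Now the zero. The step starts from one molecule, and two starting points exist for it: its lowest minimum and the minimum at the reactant end of the path. Counting from the second of these, the calculation has a barrier of 17.1 kcal/mol in electronic energy above the minimum at the reactant end of the path at ωB97M-V/def2-TZVP//B3LYP-D3(BJ)/def2-SVP in the gas phase.

Next, the same geometries at other levels: the barrier in electronic energy above the reactant at its lowest located minimum in the gas phase, always with the saddle point and the minima on both sides as optimised at B3LYP-D3(BJ)/def2-SVP, comes to 12.6 kcal/mol at B3LYP-D3(BJ)/def2-SVP, 11.6 kcal/mol at B3LYP-D3(BJ)/6-31G(d), 17.7 kcal/mol at ωB97X-D/def2-SVP and 17.1 kcal/mol at ωB97M-V/def2-TZVP. Now the shifts against the geometry's own level, one at a time. The first keeps the functional and changes the basis: going from B3LYP-D3(BJ)/def2-SVP to B3LYP-D3(BJ)/6-31G(d)//B3LYP-D3(BJ)/def2-SVP, in electronic energy in the gas phase, moves the barrier, counted from the reactant at its lowest located minimum, by 1.0 kcal/mol, which counts as about the same. The second keeps the basis and changes the functional: going from B3LYP-D3(BJ)/def2-SVP to ωB97X-D/def2-SVP//B3LYP-D3(BJ)/def2-SVP, in electronic energy in the gas phase, raises the barrier, counted from the reactant at its lowest located minimum, by 5.1 kcal/mol.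

Last, where the step leads. The path has a -51.3 kcal/mol reaction energy in electronic energy between the minima at the two ends of the path at B3LYP-D3(BJ)/def2-SVP in the gas phase. It also has a -46.1 kcal/mol reaction energy in electronic energy between the minima at the two ends of the path at ωB97M-V/def2-TZVP//B3LYP-D3(BJ)/def2-SVP in the gas phase.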